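Which bonds have to be made and broken in `Fc1ccc([C:3]#[N+:1][O-:7])cc1.C[C:8]#[C:4]Br>>C[c:8]1[o:7][n:1][c:3](-c2ccc(F)cc2)[c:4]1Br`? No pair of atoms loses its bond entirely; the new bonds are C3-C4 and O7-C8. As drawn, from left to right, this step is a 1,3-dipolar cycloaddition of a nitrile oxide to an alkyne.

What does each molecule bring to these bonds? In the nitrile oxide, C3 is triply bonded to N1 and also bears a para-fluorophenyl group. N1 carries a formal positive charge, and O7, singly bonded to N1, carries a formal negative charge. In the alkyne, C4 is triply bonded to C8; bromine sits on C4 and a methyl group on C8.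

Which end meets which? As drawn, C4 joins C3, and C8 joins O7.

What is new in the product? A five-membered ring of C3, C4, C8, O7 and N1 has closed. O7 is now bonded to both N1 and C8, and both formal charges are gone. C3-N1 and C4-C8, triple bonds in the reactants, are each drawn as a double bond of the ring.

Both barriers are electronic energies in the gas phase, counted from the separated molecules, on geometries from B3LYP-D3(BJ)/def2-SVP. The barrier of this step: 11.5 kcal/mol at B3LYP-D3(BJ)/def2-SVP; 13.7 kcal/mol at B3LYP-D3(BJ)/def2-TZVP; the move, +2.2 kcal/mol. Over 138 steps of the class, computed alike, that change has a median of +2.8 kcal/mol; its middle eight tenths run from +2.1 kcal/mol to +3.7 kcal/mol: this step lies inside that span. The barrier at B3LYP-D3(BJ)/def2-SVP with the class's median added came within 0.9 kcal/mol of the barrier at B3LYP-D3(BJ)/def2-TZVP in eight of ten or more of these steps: allow for as much on a next step of the class. With nothing added this step's barriers at B3LYP-D3(BJ)/def2-SVP and at B3LYP-D3(BJ)/def2-TZVP lie 2.2 kcal/mol apart; once the median is added the distance is 0.6 kcal/mol (the sum: 14.3 kcal/mol): within the allowance. The 138 steps counted include this step.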